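Which bonds have to be made and broken in the step `O=c1o[cH:3][cH:1][cH:5][cH:6]1.N#Cc1ccc([CH:7]=[CH2:2])cc1>>N#Cc1ccc([C@@H:7]2[C@@H:3]3OC(=O)[C@@H:6]([CH:5]=[CH:1]3)[CH2:2]2)cc1`? The step drawn here, read from left to right, is a Diels-Alder reaction of a 2-pyrone with an alkene. The two bonds to be made are C6-C2 and C3-C7. No pair of bonded atoms comes apart: what gives way is double-bond order. C2-C7 drops to a single bond, C1-C3 drops to a single bond, and C6-C5 drops to a single bond, while C5-C1 rises to a double bond. The pyrone is a six-membered ring of five carbons and one oxygen, and C3, C1, C5 and C6 make up its diene unit. C3 is the end of that unit bonded to the ring oxygen, and C6 is the end bonded to the carbonyl carbon of the ring. The alkene is a benzonitrile with a vinyl group para to the cyano group: C7 is the vinyl carbon on the benzene ring, and C2 is the methylene end. The new C3-C7 bond joins the oxygen-bearing end of the diene unit to the aryl-bearing carbon, and the new C6-C2 bond joins the carbonyl-bearing end to the methylene end. The product is one molecule, a bridged bicyclic lactone with C3 and C6 as bridgeheads. Three bridges of two atoms each link them: the ring oxygen with the carbonyl carbon, C1 with C5, and C7 with C2. The two all-carbon bridges and the bridgeheads make up a new ring of six atoms. The product as drawn has a set configuration at its three stereocentres, C3, C6 and C7. The class is one in which two molecules become one; both reaction energies are differences between the separate, relaxed molecules of the two sides, product side less reactant side; the geometries, the harmonic frequencies and the energies all come from one level, B3LYP-D3(BJ)/def2-SVP in the gas phase; each species counts as an ideal gas at 1 atm, 298.15 K. The correction of this step is +18.7 kcal/mol: its reaction energy is -22.9 kcal/mol in electronic energy and -4.2 kcal/mol in free energy. Two molecules end as one, so free motion has turned into vibration: the entropy term alone comes to +15.3 kcal/mol; the remaining +3.4 kcal/mol of the correction comes from zero-point energy and thermal enthalpy. Over 22,021 computed steps of every class in which two molecules become one (up to 28 non-hydrogen atoms), the median correction is +18.1 kcal/mol, four in five from +16.1 kcal/mol to +19.7 kcal/mol; a step of an unknown class can go by this: add 18.1 kcal/mol to its electronic reaction energy, give or take 2.0 kcal/mol. The margin is too narrow for some kinds of joining, though, whose correction is only about 15 kcal/mol. In this one class 317 steps are counted: median correction +18.8 kcal/mol, four fifths of them between +18.1 kcal/mol and +19.5 kcal/mol; this step lies inside that range. For a further step of the class: add 18.8 kcal/mol to its electronic reaction energy to obtain the one in free energy; margin 0.7 kcal/mol, as far as that range reaches from the median; both margins are on the correction between the two kinds of energy, neither on the level's own error. Worked on this step, the rule by the count of molecules gives -4.8 kcal/mol; computed: -4.2 kcal/mol; 0.6 kcal/mol apart, inside the count's margin of 2.0 kcal/mol. With the class's median instead, -22.9 kcal/mol plus 18.8 kcal/mol makes -4.1 kcal/mol, 0.1 kcal/mol away from the computed -4.2 kcal/mol, inside the class's margin of 0.7 kcal/mol; on this step the class's rule is the closer of the two.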